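A: Read the reactant `C=[C:9](C)[C:3](=O)[CH2:7][CH:1]=O` as drawn. C9 is an alkene carbon that bears a methyl group and a terminal methylene. C3 is a ketone carbon bonded to C9 and to the methylene C7. C7 carries the formyl carbon C1.

B: And the products?

A: They are `O=[C:3]=[CH2:7]` and `C=[C:9](C)[CH:1]=O`. C9-C1 forms. C7-C1 breaks and C3-C9 breaks. C7-C3 rises to a double bond. The reacting atoms C9, C3, C7 and C1 make a ring of four atoms at the transition state.

B: What would one say of the barrier from the drawing alone?

A: The forecaster reasoned that a four-centre exchange of carbon-carbon bonds should be electronically unfavourable and very costly. It thought that the formyl group should migrate comparatively well, because its carbonyl could accept density from C9. The forecaster argued that the neighbouring alkene could assist bonding at C9 and that C3 should bend smoothly toward a linear shape.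

B: And the geometry of the ring?

A: The forecaster pictured C1 bridging between C7 and C9. It expected the bond being left to be strongly stretched and the new contact to be the shorter of the two. The forecaster judged that C1 would have to detach largely from C7 before C9 could bind it, since C9 would still be partly held by C3. It therefore expected the breaking of C7-C1 to be further along than the making of C9-C1.

The RGD1 data set gives the saddle point and the energies: electronic energies at B3LYP-D3/TZVP in the gas phase, each side as the set optimised it, each molecule on its own. Ours, on the set's geometries, are the bond orders (Wiberg, IAO basis) and the IAO charges, at B3LYP-D3(BJ)/def2-SVP. The set assigned the saddle point to this reaction with a trained classifier, and it reports no path followed from it at a DFT level.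

B: Which distances does the four-membered ring have?

A: The optimised saddle point shows 1.77 Å for C9-C1 and 1.77 Å for C7-C1 and 2.00 Å for C3-C9 at the transition state.

B: Take the new bond.

A: The forecast of 1.90 Å for C9-C1 is 0.13 Å longer than the calculated value and counts as a hit.

B: Now the bond from C1 to the methylene carbon.

A: For that one, the forecast of 2.20 Å for C7-C1 is 0.43 Å longer than the calculated value.

B: How far has each bond changed?

A: In bond orders, C3-C9 has made 64% of its change in bond order, and at the transition state, C3-C9 and C9-C1 are about equally far along. On the pair at C1: the blind forecast that C7-C1 would be further along than C9-C1 at the transition state does not hold: C9-C1 is further along than C7-C1 at the transition state; by the shares of their change, 62% for C9-C1 and 36% for C7-C1.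

B: Where does the saddle point stand between the two sides?

A: The three forming and breaking bonds have made 54% of their change in bond order on average, and this is a central transition state.

B: How high is the climb?

A: The calculation finds a barrier of 74.9 kcal/mol above the reactant. Against that number, the blind forecast of 90.0 kcal/mol for the barrier lies 15.1 kcal/mol over the calculated value.

B: How do the two sides compare?

A: Between them lies a 19.1 kcal/mol reaction energy.

B: And the way back?

A: The back reaction has a 55.8 kcal/mol reverse barrier above the separate products.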